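`N#C[C:6]1(C#N)[CH2:9][N:3]1c1cc(F)cc(F)c1`

Start with what hangs on the ring. The three-membered ring is built from N3, C6 and C9, one nitrogen and two carbons. C6 carries two cyano groups. N3 carries a phenyl ring with two fluorines on it, both meta to N3. C9 is a bare methylene with its two hydrogens and nothing else on it. So all the substituents sit on two of the three ring atoms, and the third is left plain.

The step as drawn is `N#C[C:6]1(C#N)[CH2:9][N:3]1c1cc(F)cc(F)c1>>N#C[C-:6](C#N)[N+:3](c1cc(F)cc(F)c1)=[CH2:9]`. As drawn, from left to right, this step is a ring opening of an aziridine to an azomethine ylide.

Lay the two sides next to each other and the changes are easy to find. C6-C9 breaks, so the ring is gone. N3-C9 rises to a double bond. C6 stays attached to N3 and keeps both cyano groups, and on the right it wears a formal minus charge while N3 wears a formal plus. The fluorinated ring is drawn the same on both sides. Nothing else on the drawing moves: no hydrogen shifts and no new ring appears.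

What could one guess from these drawings alone? The forecaster reasoned that the two cyano groups would take up the negative charge at C6. It thought that the aryl ring on N3 should help spread the positive charge, but this is probably mistaken, since N3 has a full octet and cannot pass its charge into that ring by resonance. It judged that the two fluorines would work slightly against that supposed help. The forecaster argued that these groups should ease the barrier. The forecaster assumed that an open form with separated charges should lie above the reactant. The forecaster concluded that the transition state should look like the open form, with the cyano groups already turning. That would make the transition state late. The forecaster pictured the breaking of the ring bond and the turning of the ends as one smooth motion, and it expected a single stage with no intermediate.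

The path can now be walked from the reactant end. For the numbers, what follows is electronic energy at B3LYP-D3(BJ)/def2-SVP in the gas phase wherever nothing else is named, with each barrier counted from the minimum at the reactant end of the path. The bond orders are of Wiberg's kind, in the IAO basis. The thing to look at in the molecule is the ring bond, C6-C9. 3% into the stretch of the path in which the bonds change, the electronic energy at B3LYP-D3(BJ)/def2-SVP in the gas phase stands at 8.9 kcal/mol above the minimum at the reactant end of the path; C6-C9 is 1.60 Å long (bond order 0.86). Now move up the path and look at that same ring bond again. 49% into that stretch the energy stands at 23.3 kcal/mol; C6-C9 is 1.92 Å long (bond order 0.64). The point at 49% of that stretch is not the path's end: its energy stands 22.9 kcal/mol above the minimum at the product end of the path. The calculation gives a reaction energy of 0.4 kcal/mol in electronic energy between the minima at the two ends of the path at B3LYP-D3(BJ)/def2-SVP in the gas phase.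

How high is the top of the climb? The climb comes out as a 24.9 kcal/mol barrier in electronic energy above the minimum at the reactant end of the path at B3LYP-D3(BJ)/def2-SVP in the gas phase. Beside it stands a 33.3 kcal/mol barrier in electronic energy above the minimum at the reactant end of the path at ωB97M-V/def2-TZVP//B3LYP-D3(BJ)/def2-SVP in the gas phase. On the height, the blind forecast of 24.0 kcal/mol for the barrier in electronic energy above the minimum at the reactant end of the path at B3LYP-D3(BJ)/def2-SVP in the gas phase was 0.9 kcal/mol too low, which counts as a hit.

Where does the transition state lie? The transition state lies at 64% of the stretch of the path in which the bonds change. And where does C6-C9 stand in its own change? C6-C9 reaches half of its change at 58% of that stretch. As for position, the blind forecast that the transition state would be late does not hold: judged by how far the bond changes have come, the transition state is central. The forecast that the path would run in one stage holds: the path has a single stage. On the same geometries the more reliable ωB97M-V/def2-TZVP gives this step a reaction energy of +8.7 kcal/mol.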